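`O=[C:1]=[CH:4]F.COC(=O)[CH:8]=[O:7]>>COC(=O)[C@@H:8]1[C@@H:4](F)[C:1](=O)[O:7]1`

`O=[C:1]=[CH:4]Cl.COC(=O)[CH:8]=[O:7]>>COC(=O)[C@@H:8]1[C@@H:4](Cl)[C:1](=O)[O:7]1`

Taken from left to right as drawn, the one reaction is a [2+2] cycloaddition of a ketene with a carbonyl compound to a beta-lactone and so is the other.

One atom separates the two drawings: the fluoro member carries fluorine on C4 where the chloro member carries chlorine. On the left-hand side of each reaction stand two molecules. One is a ketene, with C1 as its central carbon and C4 as the end carbon that bears the halogen. The other is an aldehyde, the same in both members, whose carbonyl carbon C8 carries a methyl ester group and whose carbonyl oxygen is O7. On the right-hand side stands one molecule, a beta-lactone with a ring of four atoms. Every atom of the left-hand side is in that product, and nothing is split off. The product has two bonds that the left-hand side lacks: C4-C8, between the halogen-bearing ketene carbon and the aldehyde carbon, and C1-O7, between the central ketene carbon and the aldehyde oxygen. Two double bonds are gone: C4-C1 drops to a single bond, and C8-O7 drops to a single bond. The changed group sits directly on an atom whose bonds change. On the left-hand side the halogen is bonded to the ketene carbon C4, and on the right-hand side it is bonded to C4 as a ring carbon between C1 and C8.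

One definition serves both members: right-hand side less left-hand side, taken between the separate, relaxed molecules of the two sides; what is compared throughout is the electronic reaction energy in the gas phase; which member has the lower, that is the more negative, reaction energy is said only for differences above 1.0 kcal/mol; reactants and products keep the structures optimised at B3LYP-D3(BJ)/def2-SVP, at whichever level their energy is computed.

The fluoro member has a reaction energy of -46.6 kcal/mol at B3LYP-D3(BJ)/def2-SVP, the chloro member one of -39.8 kcal/mol; the two differ by 6.8 kcal/mol, with the fluoro member the lower.

Taken at B3LYP-D3(BJ)/def2-TZVP, the reaction energy is -41.0 kcal/mol in the fluoro member's case and -34.2 kcal/mol in the chloro member's; the fluoro member's reaction energy is the lower of the two, by 6.8 kcal/mol.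

On paper, the chloro member's reaction forwards and the fluoro member's backwards add up to an exchange, whose energy is the chloro member's reaction energy less the fluoro member's.

The fluoro member's reaction energy shifts by +5.6 kcal/mol between B3LYP-D3(BJ)/def2-SVP and B3LYP-D3(BJ)/def2-TZVP; the chloro member's shifts by +5.6 kcal/mol: the difference stays at +6.8 kcal/mol, the same to the tenth.

In this class, where 461 pairs of 357 reactions are counted, the median sizes are 6.2 kcal/mol for the shift of a reaction energy and 0.4 kcal/mol for the change of a difference; in eight pairs out of ten the change stays at 1.1 kcal/mol or less; ranking is possible at B3LYP-D3(BJ)/def2-SVP for 393 pairs: at B3LYP-D3(BJ)/def2-TZVP the ranking comes out the same in 382, opposite in none, too close to call in 11; that count includes this pair.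

If a further pair from the class is to be judged, no correction is applied: the difference at B3LYP-D3(BJ)/def2-SVP is taken over at B3LYP-D3(BJ)/def2-TZVP, and eight times out of ten that misses by 1.1 kcal/mol or less; the ranking is kept in 382 of 393 ranked pairs; for a single reaction energy the median shift is 6.2 kcal/mol, two times the difference's 0.4 kcal/mol or more; what is measured is the change of level, not the error of either level.

The rule holds exactly here: the difference is the same to the tenth at both settings; at B3LYP-D3(BJ)/def2-SVP as at B3LYP-D3(BJ)/def2-TZVP, the lower reaction energy belongs to the fluoro member.

How often such an estimate holds was counted on some computed cases of the class; for further cases it may hold less often.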